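The forecaster in this case had the structures and the list of changing bonds before it, and no number from the calculation. The energy of the saddle point and the lengths of the bonds there lay out of its sight. The step is drawn as `Fc1ccc(/[N:2]=[CH:7]/c2cnc(SCc3ccccc3)nc2)cc1.C/[CH:9]=[CH:3]\[N:11]1CCC[C@H]1[C:10](=O)[OH:6]>>C[C@@H:9]([C@H:7](c1cnc(SCc2ccccc2)nc1)[NH:2]c1ccc(F)cc1)/[CH:3]=[N+:11]1/CCC[C@H]1[C:10](=O)[O-:6]`. As drawn, the step is an addition of a proline enamine to an imine.

In the substrate, N2 and C7 share the imine double bond, N2 carries a fluorophenyl group and C7 carries a pyrimidine ring. In the propanal proline enamine, C9 and C3 share a double bond, C3 is bonded to the ring nitrogen N11, and H6 is bonded to O6 of the carboxylic acid. Two bonds form, C7-C9 and N2-H6, and H6-O6 breaks. In the product, N2-C7 and C3-C9 are single bonds, N11 carries a formal positive charge and a double bond to C3, and O6 carries a formal negative charge.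

The forecaster reasoned that C9 would attack C7 as the acid delivered H6 to N2. It reasoned that proton transfer would neutralise the imine nitrogen as positive charge built on N11. It argued that attraction between the iminium and the carboxylate would help as well. The forecaster expected the main costs to be partial loss of the contact between the acid hydrogen and N2 and distortion of the two partners. From these costs the forecaster inferred a figure for the barrier. The forecaster reasoned that the pyrimidine ring would make C7 more electrophilic. It guessed a length for C7-C9 typical of an enamine adding to an activated imine. The forecaster thought N2 a good base and reasoned that protonation would drive the electrophile. It expected H6-O6 to be clearly stretched and H6 to be shared between O6 and N2.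

Geometries and energies were computed with OrbMol v2, a neural network potential. All is gas phase and electronic energy, with the complex of the two partners as the zero, save where noted.

For the step as a whole the calculation gives a reaction energy of 2.4 kcal/mol between the minima at the two ends of the path. The saddle point stands behind a 16.9 kcal/mol barrier; the blind forecast of 11.0 kcal/mol for the barrier turned out 5.9 kcal/mol too low. Only one starting conformer was followed.

Now the geometry. The Wiberg bond orders come from GFN2-xTB. The transition state has a C7-C9 distance of 2.31 Å at the transition state; the forecast of 2.00 Å for C7-C9 turned out 0.31 Å too short. The same structure carries a bond order of 0.26 for C7-C9. In the product, the new bond shows a C7-C9 distance of 1.59 Å at the product end of the path.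

N2-C7 and C3-C9 are drawn as double bonds in the reactants. At the saddle point the computed values are a bond order of 1.40 for N2-C7 at the transition state and a bond order of 1.43 for C3-C9. N11-C3 and O6-C10 are drawn as single bonds in the reactants. The saddle point gives them a bond order of 1.39 for N11-C3 at the transition state and a bond order of 1.42 for O6-C10.

The proton comes next. On the nitrogen side, the transition state has an N2-H6 distance of 1.05 Å at the transition state and a bond order of 0.79 for N2-H6. The product shows an N2-H6 distance of 1.02 Å at the product end of the path. On the oxygen side, the reactant shows an H6-O6 distance of 0.99 Å at the reactant end of the path. The saddle point carries a bond order of 0.10 for H6-O6 at the transition state. The matching length in that structure is an H6-O6 distance of 1.62 Å at the transition state; the forecast of 1.20 Å for H6-O6 turned out 0.42 Å too short. The potential learned to reproduce ωB97M-V/def2-TZVPD energies and forces. To match DFT on steps of this kind, the energy of the saddle point was lowered by three tenths of a kcal/mol.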